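We have two bonds to make and none to break in `[N-:2]=[N+:8]=[O:4].c1ccc([C:1]#[CH:7])nc1>>c1ccc(-[c:1]2[n:2][n:8][o:4][cH:7]2)nc1`: O4-C7 and N2-C1. As drawn, from left to right, this step is a 1,3-dipolar cycloaddition of nitrous oxide to an alkyne. Let us read the left side slowly. In `[N-:2]=[N+:8]=[O:4]` the chain runs N2, N8, O4, with the positive formal charge on N8 and the negative one on N2. In `[CH:7]#[C:1]c1ccccn1` the triple bond joins C1 and C7; C1 carries the pyridine ring, attached next to the ring nitrogen, and C7 carries the hydrogen. So O4 has to end up bonded to C7, the carbon with the hydrogen, and N2 bonded to C1, the carbon with the ring. On the right, C1, N2, N8, O4 and C7 stand in a five-membered ring. C7-C1, O4-N8 and N8-N2 stay on as bonds of that ring, each of them drawn as a multiple bond on the left.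

At the saddle point the reacting atoms form a ring of five atoms. That saddle point and the minima on both sides were optimised at B3LYP-D3(BJ)/def2-SVP, and every other level we use today is a single point on those geometries. How high does the saddle point stand above the two molecules? What is the energy of the step from one side to the other? And how far do those two numbers differ from level to level?

For the first line on the board, here the level is B3LYP-D3(BJ)/def2-SVP in the gas phase, energies are told in electronic energy and a barrier is measured from the separated molecules, save where something else is named. The calculation gives a barrier that comes to 23.7 kcal/mol above the separated molecules, in electronic energy at B3LYP-D3(BJ)/def2-SVP in the gas phase. For the step as a whole we write down a -49.2 kcal/mol reaction energy between the separate, relaxed molecules of the two sides, in electronic energy at B3LYP-D3(BJ)/def2-SVP in the gas phase.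

Now we keep every atom where it is and go on down the board. What does M06-2X/6-31G(d) put on the board for the saddle point? Our entry is a barrier that comes to 27.5 kcal/mol above the separated molecules, in electronic energy at M06-2X/6-31G(d)//B3LYP-D3(BJ)/def2-SVP in the gas phase. Going from B3LYP-D3(BJ)/def2-SVP to M06-2X/6-31G(d)//B3LYP-D3(BJ)/def2-SVP, in electronic energy in the gas phase, raises the barrier, counted from the separated molecules, by 3.8 kcal/mol. And for the step as a whole? Here we write a -55.5 kcal/mol reaction energy between the separate, relaxed molecules of the two sides, in electronic energy at M06-2X/6-31G(d)//B3LYP-D3(BJ)/def2-SVP in the gas phase.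

Same functional, new basis set: what stands on the board for M06-2X/6-311+G(d,p)? The saddle point comes with a barrier that comes to 29.6 kcal/mol above the separated molecules, in electronic energy at M06-2X/6-311+G(d,p)//B3LYP-D3(BJ)/def2-SVP in the gas phase. Going from B3LYP-D3(BJ)/def2-SVP to M06-2X/6-311+G(d,p)//B3LYP-D3(BJ)/def2-SVP, in electronic energy in the gas phase, raises the barrier, counted from the separated molecules, by 5.9 kcal/mol. Beside it goes a -48.8 kcal/mol reaction energy between the separate, relaxed molecules of the two sides, in electronic energy at M06-2X/6-311+G(d,p)//B3LYP-D3(BJ)/def2-SVP in the gas phase.

And last, on that basis set: what stands on the board for ωB97X-D/6-311+G(d,p)? For the saddle point we note a barrier that comes to 29.6 kcal/mol above the separated molecules, in electronic energy at ωB97X-D/6-311+G(d,p)//B3LYP-D3(BJ)/def2-SVP in the gas phase. Going from B3LYP-D3(BJ)/def2-SVP to ωB97X-D/6-311+G(d,p)//B3LYP-D3(BJ)/def2-SVP, in electronic energy in the gas phase, raises the barrier, counted from the separated molecules, by 5.9 kcal/mol. The row ends with a -48.3 kcal/mol reaction energy between the separate, relaxed molecules of the two sides, in electronic energy at ωB97X-D/6-311+G(d,p)//B3LYP-D3(BJ)/def2-SVP in the gas phase.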